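Start with the groups on the reacting atoms in this drawing: `CCC(=O)[C:5](COC/[CH:9]=[CH:3]/[CH:7]=[CH2:2])=[CH2:1]>>CCC(=O)[C@@:5]12COC[C@@H:9]1[CH:3]=[CH:7][CH2:2][CH2:1]2`. You can see that C5 carries a ketone group with an ethyl chain. It also carries a methylene that runs through an ether oxygen and a second methylene to C9. C1 is the bare methylene end of the double bond to C5. C9 opens a chain of four carbons, C9, C3, C7 and C2, and C2 is the bare methylene end of that chain. The step drawn here, read from left to right, is an intramolecular Diels-Alder reaction. Two bonds form, C2-C1 and C9-C5. In the drawn product C7-C3 rises to a double bond, while C2-C7, C3-C9 and C1-C5 each drop to a single bond.

What would you say from the structures alone? The forecaster reasoned that the ketone would make C1 electron poor and that C1 would pair readily with the free end C2. It expected C2-C1 to change before C9-C5, since C5 would be turning into a quaternary centre. The forecaster judged that no zwitterion or diradical would be stable enough to appear as a minimum, so it expected a path in one stage. The forecaster thought that the ketone and the short tether would lower the barrier, while it expected the cost of shaping the chain to raise it again. The transition state should be central, with the forming bonds long but clearly present.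

Now you need two conventions: barriers are counted from the minimum at the reactant end of the path; unless something else is named they are given in electronic energy, in the gas phase, at B3LYP-D3(BJ)/def2-SVP; the bond orders are of Wiberg's kind, in the IAO basis and the charges are IAO charges.

Fix your eye on C2-C1 and C9-C5. 24% into the stretch of the path in which the bonds change, the electronic energy at B3LYP-D3(BJ)/def2-SVP in the gas phase stands at 11.6 kcal/mol above the minimum at the reactant end of the path; C2-C1 is 2.37 Å long (bond order 0.19), C9-C5 is 2.55 Å long (0.11).

Where does the transition state lie? The transition state comes at 42% of the stretch of the path in which the bonds change. The blind forecast that the transition state would be central does not hold: judged by how far the bond changes have come, the transition state is early.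

How high is the climb? The calculation gives a barrier of 14.5 kcal/mol in electronic energy above the minimum at the reactant end of the path at B3LYP-D3(BJ)/def2-SVP in the gas phase. Right beside it stands a barrier of 19.6 kcal/mol in electronic energy above the minimum at the reactant end of the path at ωB97M-V/def2-TZVP//B3LYP-D3(BJ)/def2-SVP in the gas phase. The blind forecast of 24.0 kcal/mol for the barrier in electronic energy above the minimum at the reactant end of the path at B3LYP-D3(BJ)/def2-SVP in the gas phase lies 9.5 kcal/mol over the calculated value.

Do the two new bonds change together or one after the other? C2-C1 reaches half of its change at 46% of the stretch of the path in which the bonds change, and C9-C5 reaches half of its change at 60% of that stretch. The blind forecast that C2-C1 would change before C9-C5 along the path has the numbers leaning in its favour: they put C2-C1 ahead, though not by enough on every measure for a firm call.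

And how many stages does the path have? The forecast that the path would run in one stage holds: the path has a single stage.

Now take C2-C1 and C9-C5 once more. 96% into the stretch of the path in which the bonds change, the electronic energy at B3LYP-D3(BJ)/def2-SVP in the gas phase stands at 21.5 kcal/mol below the minimum at the reactant end of the path; C2-C1 is 1.56 Å long (bond order 0.98), C9-C5 is 1.78 Å long (0.85). At 96% of that stretch the path is not yet at its end: the energy there lies 14.2 kcal/mol above the minimum at the product end of the path. The whole step has a reaction energy of -35.7 kcal/mol in electronic energy between the minima at the two ends of the path at B3LYP-D3(BJ)/def2-SVP in the gas phase.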